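Which bonds have to be made and broken in `[CH:8]#[N+:3][NH-:7].CO/[CH:9]=[CH:5]/[N+](=O)[O-]>>CO[C@H:9]1[NH:7][N:3]=[CH:8][C@@H:5]1[N+](=O)[O-]`, and what does the step come to?

Two bonds have to be made, C8-C5 and N7-C9, and no pair of atoms bonded on the left comes apart on the right. As drawn, from left to right, this step is a 1,3-dipolar cycloaddition of a nitrile imine to an alkene. Two molecules stand on the left. One is a chain of three heavy atoms: C8 carries one hydrogen and is triply bonded to N3, which bears a formal positive charge, and N3 is joined to N7, which carries one hydrogen and a formal negative charge. The other is an alkene with C9 and C5 joined by a double bond. C9 bears a methoxy group, C5 bears a nitro group, and the two groups are drawn trans across the double bond. One molecule stands on the right, a five-membered ring with C9, N7, N3, C8 and C5 in sequence. C5-C9 drops to a single bond. C8-N3, triple on the left, is a double bond on the right. The formal charges on N3 and N7 are gone from the drawing. C9 and C5 are stereocentres in the ring, each with its configuration drawn.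

Geometries, harmonic frequencies and energies are all computed at B3LYP-D3(BJ)/def2-SVP in the gas phase; in this class two molecules become one; the two reaction energies told here are taken between the separate, relaxed molecules of the two sides, as the product side's energy less the reactant side's; 298.15 K, every species an ideal gas at 1 atm. In electronic energy the reaction energy is -58.4 kcal/mol, in free energy -41.9 kcal/mol: this step's correction comes to +16.5 kcal/mol. By itself the entropy term is +12.7 kcal/mol: of two molecules' translation and rotation only one molecule's is left in the product; beside the entropy term stands +3.8 kcal/mol of zero-point energy and thermal enthalpy. Taking every class together, over 22,021 computed steps in which two molecules become one, none larger than 28 non-hydrogen atoms, the median of the corrections is +18.1 kcal/mol and four in five fall between +16.1 kcal/mol and +19.7 kcal/mol; without a class to go by, the estimate is the electronic reaction energy plus 18.1 kcal/mol, give or take 2.0 kcal/mol. The margin is too narrow for some kinds of joining, though, whose correction is only about 15 kcal/mol. The 324 steps counted for this class have their median correction at +19.0 kcal/mol, and four in five of the corrections lie between +18.1 kcal/mol and +20.4 kcal/mol; this step lies under that range. The finer rule puts the reaction energy in free energy of a further step of the class at its electronic reaction energy plus 19.0 kcal/mol, margin 1.4 kcal/mol (how far that range reaches from its median); it is the correction's spread that the margin measures: how accurate the reaction energy is at this level is another matter. On this step, by the count of molecules alone, -58.4 kcal/mol plus 18.1 kcal/mol gives -40.3 kcal/mol, 1.6 kcal/mol from the computed -41.9 kcal/mol: inside the count's margin of 2.0 kcal/mol. The class's rule yields -58.4 kcal/mol plus 19.0 kcal/mol, that is -39.4 kcal/mol, and leaves 2.5 kcal/mol to the computed -41.9 kcal/mol: outside the class's margin of 1.4 kcal/mol; here the coarser rule comes nearer.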